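At the reactant end of the path stand two molecules, and every bond is still as drawn in them. Take nothing on trust and read each drawing atom by atom. The first is `C[N-:7][N+:4]#[C:8]C(F)(F)F`: N7 carries a methyl group and a formal negative charge, N4 carries a formal positive charge, N4 is joined to C8 by a triple bond, and C8 bears a trifluoromethyl group. The second is `C[C@@H](C(F)(F)F)[CH:2]=[O:3]`: C2 is a carbonyl carbon, double-bonded to O3, and it carries one hydrogen and a side chain whose stereocentre bears a methyl group and a trifluoromethyl group.

The whole change as drawn is `C[N-:7][N+:4]#[C:8]C(F)(F)F.C[C@@H](C(F)(F)F)[CH:2]=[O:3]>>C[C@@H](C(F)(F)F)[C@@H:2]1[N:7](C)[N:4]=[C:8](C(F)(F)F)[O:3]1`.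

As drawn, from left to right, this step is a 1,3-dipolar cycloaddition of a nitrile imine to a carbonyl group.

Check the right-hand side by counting. O3 is now bonded to C8, N7 is now bonded to C2, and C2, N7, N4, C8 and O3 make a ring of five atoms. Two bonds form, C8-O3 and N7-C2. O3-C2 drops to a single bond. C8-N4 is drawn triple on the left and double on the right. N7 keeps its methyl group, C8 keeps its trifluoromethyl group, and the formal charges on N7 and N4 are gone from the drawing.

Distances and energies have to come from the calculation, and they need a convention. The level is B3LYP-D3(BJ)/def2-SVP in the gas phase and the energies are given in electronic energy, unless something else is named; a barrier is counted from the complex of the two partners. Bond orders are Wiberg bond orders in the IAO basis. Along the path the bonds change in one stage.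

Start with the pairs that have to meet, C8 with O3 and N7 with C2. Where do they stand on the climb, and at what energy? At 26% of the stretch of the path in which the bonds change the electronic energy at B3LYP-D3(BJ)/def2-SVP in the gas phase is 8.2 kcal/mol above the complex of the two partners, with C8-O3 at 2.26 Å (bond order 0.12), N7-C2 at 2.34 Å (0.17).

C2, N7, N4, C8 and O3 have to pass a saddle point on the way to their ring. Where does the transition state lie? The transition state lies at 42% of the stretch of the path in which the bonds change. How high, then, is that saddle point? The climb comes out as a 9.9 kcal/mol barrier in electronic energy above the complex of the two partners at B3LYP-D3(BJ)/def2-SVP in the gas phase. Beside it stands an 11.7 kcal/mol barrier in electronic energy above the complex of the two partners at ωB97M-V/def2-TZVP//B3LYP-D3(BJ)/def2-SVP in the gas phase. And how far have the bond changes come at that saddle point? Judged by how far the bond changes have come at the transition state, 27% on average (under 40% early, over 60% late), the transition state is early; the per cent of the stretch says where it lies on the way, which is another measure.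

Now look again at C8-O3 and N7-C2 on the other side of the saddle point. How long are they there, and what energy goes with them? At 97% of the stretch of the path in which the bonds change the electronic energy at B3LYP-D3(BJ)/def2-SVP in the gas phase is 29.0 kcal/mol below the complex of the two partners, with C8-O3 at 1.40 Å (bond order 0.97), N7-C2 at 1.57 Å (0.92).

Yet the point at 97% of that stretch is not the path's end: its energy stands 17.0 kcal/mol above the minimum at the product end of the path. The calculation gives a reaction energy of -46.0 kcal/mol in electronic energy between the minima at the two ends of the path at B3LYP-D3(BJ)/def2-SVP in the gas phase.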